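Two groups sit right on the reacting carbons in `CO/[CH:5]=[CH:7]/[CH:1]=[CH2:4].CCOC(=O)[C:9]#[CH:8]>>CCOC(=O)[C:9]1=[CH:8][CH2:4][CH:1]=[CH:7][C@@H:5]1OC`: a methoxy group on C5, at one end of the four-carbon chain, and the ethyl ester group on C9 of the alkyne. The other two reacting carbons carry neither group. C4 is a plain methylene end, and C8 holds one hydrogen. The drawing pairs the substituted carbons with each other and the unsubstituted ones with each other, so C5-C9 and C4-C8 are the two new bonds. A six-membered ring closes, and the methoxy and ester groups end up on neighbouring ring carbons. Inside the chain, C4-C1 and C7-C5 each drop to a single bond, while C1-C7 rises to a double bond. C8-C9 is drawn triple in the alkyne and double in the product.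

As drawn, from left to right, this step is a Diels-Alder reaction with an alkyne as the dienophile. Turning an acyl group about its bond to the alkyne carbon can give more than one saddle point, and only one of them is given here, so its barrier is not shown to be the lowest; in a check of twelve reactions of ester and ketone alkynes (b3lyp-d3bj with def2-svp, three starts each, one group turned) two or three were found, the next about as high as the lowest on ten.

The saddle point and the minima on both sides were optimised at B3LYP-D3(BJ)/def2-SVP, and at the saddle point the reacting atoms form a six-membered ring. Two further levels, B3LYP-D3(BJ)/6-31G(d) and PBE0-D3(BJ)/def2-TZVP, are single points on those structures. For someone planning around a number, the questions are plain. How high is the barrier at the level of the geometry? What does each single point give for this same saddle point? How far apart do those values lie?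

What follows is electronic energy at B3LYP-D3(BJ)/def2-SVP in the gas phase, with each barrier counted from the separated molecules, wherever nothing else is named. On that footing, the step costs a 7.7 kcal/mol barrier in electronic energy above the separated molecules at B3LYP-D3(BJ)/def2-SVP in the gas phase. The first single point brings a 7.2 kcal/mol barrier in electronic energy above the separated molecules at B3LYP-D3(BJ)/6-31G(d)//B3LYP-D3(BJ)/def2-SVP in the gas phase. The second brings a 10.0 kcal/mol barrier in electronic energy above the separated molecules at PBE0-D3(BJ)/def2-TZVP//B3LYP-D3(BJ)/def2-SVP in the gas phase.

What about the whole step, from the two starting molecules to the ring product? The calculation has a reaction energy that comes to -66.1 kcal/mol in electronic energy between the separate, relaxed molecules of the two sides at B3LYP-D3(BJ)/def2-SVP in the gas phase. The first single point comes with a reaction energy that comes to -67.1 kcal/mol in electronic energy between the separate, relaxed molecules of the two sides at B3LYP-D3(BJ)/6-31G(d)//B3LYP-D3(BJ)/def2-SVP in the gas phase. The second comes with a reaction energy that comes to -69.0 kcal/mol in electronic energy between the separate, relaxed molecules of the two sides at PBE0-D3(BJ)/def2-TZVP//B3LYP-D3(BJ)/def2-SVP in the gas phase.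

Now back to the barrier, with each single point set against the level of the geometry, in the same order. In electronic energy in the gas phase, the change from B3LYP-D3(BJ)/def2-SVP to B3LYP-D3(BJ)/6-31G(d)//B3LYP-D3(BJ)/def2-SVP moves the barrier, counted from the separated molecules, by 0.5 kcal/mol: the two values count as about the same. In electronic energy in the gas phase, the change from B3LYP-D3(BJ)/def2-SVP to PBE0-D3(BJ)/def2-TZVP//B3LYP-D3(BJ)/def2-SVP raises the barrier, counted from the separated molecules, by 2.3 kcal/mol. Outside that comparison, ωB97M-V/def2-TZVP, which benchmarks usually find more accurate, gives this step a barrier of 16.3 kcal/mol and a reaction energy of -65.2 kcal/mol on the same geometries.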